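A: In `COC(=O)[N-:1]/[N+:8](C)=[N:9]/C.CCO[C:2]#[CH:6]>>CCO[C:2]1=[CH:6][N:9](C)[N:8](C)[N:1]1C(=O)OC`, which bonds have to be made and broken, and what should I allow for on the barrier of a next step of this kind?

B: Two bonds have to be made, N9-C6 and N1-C2; the other changes are changes of bond order, on N9-N8, C6-C2 and N8-N1. As drawn, from left to right, this step is a 1,3-dipolar cycloaddition of an azimine to an alkyne. Take the azimine on its own. It is a chain of three nitrogens, N1, N8 and N9. N1 is an end of the chain and bears the negative formal charge and the methoxycarbonyl group. N8 is the middle atom and bears the positive formal charge and a methyl group, and a double bond joins it to N9 as drawn. N9 is the other end and bears the second methyl group. The alkyne is ethoxyacetylene: C2 bears the ethoxy group through its oxygen, C6 bears a hydrogen, and a triple bond joins the two carbons.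

The two ends of the chain are the atoms that meet the alkyne. N9, with its methyl group, bonds to C6, the carbon with the hydrogen. N1, with the methoxycarbonyl group, bonds to C2, the carbon with the ethoxy group. At the saddle point the reacting atoms N1, N8, N9, C6 and C2 form a ring of five atoms.

The product is new in its ring, which has three nitrogens in a row and two carbons. N9-N8 drops to a single bond, C6-C2 drops to a double bond, and the formal charges on N1 and N8 are gone. Each ring atom keeps the group it brought.

Electronic energies in the gas phase, barriers from the separated molecules; both levels on geometries from B3LYP-D3(BJ)/def2-SVP. +5.7 kcal/mol: by so much this step's barrier moves from B3LYP-D3(BJ)/def2-SVP, 5.3 kcal/mol, to B3LYP-D3(BJ)/def2-TZVP, 11.0 kcal/mol. Eight of ten of the 255 steps of its class computed alike show a move between +3.7 kcal/mol and +6.3 kcal/mol, with a median of +5.2 kcal/mol: this step lies inside that span. What to allow for on a next step of this class computed alike: 1.5 kcal/mol around the barrier at B3LYP-D3(BJ)/def2-SVP with the class's median added, as in eight of ten or more of these steps. For this step too the sum came within the allowance: 10.5 kcal/mol, 0.5 kcal/mol from its barrier at B3LYP-D3(BJ)/def2-TZVP.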